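`CO[C:8]([CH:3]=[CH2:1])=[CH2:7].C[N:4]=[O:2]>>CO[C:8]1=[CH:3][CH2:1][O:2][N:4](C)[CH2:7]1`

`Cl[C:8]([CH:3]=[CH2:1])=[CH2:7].C[N:4]=[O:2]>>C[N:4]1[CH2:7][C:8](Cl)=[CH:3][CH2:1][O:2]1`

As drawn, from left to right, either reaction is a hetero-Diels-Alder reaction of a diene with a heterodienophile.

One change between the two: C8 carries a methoxy group in the methoxy member and a chlorine atom in the chloro member. Everything else is common. Each diene is a butadiene chain running C1, C3, C8, C7, with the varied group on the inner carbon C8. The partner in both is nitrosomethane, with a methyl group on N4 and a double bond from N4 to O2. Two bonds form: C7-N4 and C1-O2. C3-C1 drops to a single bond, C7-C8 drops to a single bond, N4-O2 drops to a single bond, and C8-C3 rises to a double bond. C8 itself makes no new bond; it stands next to C7, the carbon that bonds to N4. Each product is a six-membered ring of N4, C7, C8, C3, C1 and O2, with O2 bonded to N4 and the varied group still on C8.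

For either member a barrier is the height above the separated molecules; one set of geometries, from B3LYP-D3(BJ)/def2-SVP, serves both levels; at 1.0 kcal/mol or less a gap counts as too close to call; electronic energy and the gas phase apply to every barrier here.

For the methoxy member the barrier at M06-2X/def2-TZVP is 13.8 kcal/mol, for the chloro member it is 11.1 kcal/mol, a gap of 2.7 kcal/mol with the chloro member as the lower.

The barriers at ωB97M-V/def2-TZVP are 15.1 kcal/mol for the methoxy member and 12.4 kcal/mol for the chloro member: the chloro member has the lower barrier, by 2.7 kcal/mol.

With the change of level the methoxy member's barrier moves by +1.3 kcal/mol and the chloro member's by +1.3 kcal/mol; the gap, the chloro member's barrier less the methoxy member's, stays at -2.7 kcal/mol: unchanged to the tenth.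

For the 527 pairs counted in this class, which 530 reactions make up, a barrier's move has a median size of 0.5 kcal/mol, a gap's move one of 0.2 kcal/mol, and eight of ten gaps move by no more than 0.4 kcal/mol; counted over the 379 pairs whose gap is called at M06-2X/def2-TZVP: the same order at ωB97M-V/def2-TZVP in 361, the other order in none, too close to call in 18; this pair is one of those counted.

Where a further pair of the class comes in, the gap at ωB97M-V/def2-TZVP is usually found within 0.4 kcal/mol of the gap at M06-2X/def2-TZVP; the barriers themselves move at least twice as far: 0.5 kcal/mol in the median against 0.2 kcal/mol; what is counted is what the change of level does to a pair's gap, not the error of either level.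

Worked on this pair: a move of 0.0 kcal/mol, within the allowance of 0.4 kcal/mol; the pair's order holds: the chloro member has the lower barrier at M06-2X/def2-TZVP and at ωB97M-V/def2-TZVP.

How often such an estimate holds was counted on some computed cases of the class; for further cases it may hold less often.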